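How high is the barrier for this step? I turn to the drawing. `Clc1ccccc1-c1cc(-c2cc[c:3]([Br:4])o2)cc(-c2cccs2)n1.[Cu:1]<-1([N:2]2C(CCC2)=O)<-[n]2ccccc2-c2[n]1cccc2>>[Cu:1]<-1([c:3]2ccc(o2)-c2cc(nc(c2)-c2c(Cl)cccc2)-c2sccc2)([Br:4])(<-[n]2c(-c3[n]1cccc3)cccc2)[N:2]1C(=O)CCC1`. OrbMol v2 (a neural network potential) yielded coordinates and energies. I read the step off the picture. What happens here is an oxidative addition of an aryl halide to a neutral copper complex. I start with the metal. The ligands on Cu1 at the start include bipyridine and a deprotonated pyrrolidinone. Both pyridine rings reach Cu1 through their nitrogens. N2 sits in a lactam ring, bonded to the carbonyl carbon. Now the partner. C3 is a furan carbon beside the ring oxygen, and it carries Br4. The other carbon beside that oxygen carries a pyridine, which bears a chlorophenyl group and a thienyl group. I name that tail and leave it. Which atoms move? As drawn, Cu1-C3 and Cu1-Br4 form while C3-Br4 breaks. The drawing leaves other things open. Which spin state do I take? The complex was taken as a singlet at all three points. How do the partners start out? At the start the two drawn molecules make up one complex. Is the bromofuran on the metal yet? At the start the aryl halide lies beside the complex and is not bound to Cu1, so the barrier holds its whole approach. Now I follow the shape along the path. How far has the old bond stretched? C3-Br4 measures 2.24 Å at the saddle, against 1.86 Å in the reactant form and 2.96 Å in the product form. What about the new contacts? Cu1-C3 goes from 1.98 Å at the transition state to 1.87 Å in the product form. Cu1-Br4 runs from 2.35 Å at the saddle to 2.31 Å in the product form. The lactam nitrogen moves as well. Cu1-N2 is 1.96 Å at the transition state and 1.90 Å in the product form. Then I turn to the angles at Cu1. The angle C3-Cu1-Br4 goes from 61° at the saddle to 90° in the product form. The angle N2-Cu1-C3 is 90° at the saddle point and 82° in the product form. OrbMol v2 imitates ωB97M-V/def2-TZVPD, and a small network trained at that level on like steps corrected its electronic energies. Now I come to the energies. Gas-phase electronic energy is meant, measured from the starting form. I arrive at a 27.3 kcal/mol barrier. The barrier starts from a single conformer and arrangement of the partners, and a lower one may exist. The step ends 20.8 kcal/mol above its start. I also note an activation barrier of 6.5 kcal/mol for the way back. Only this one step of the cycle was calculated. One nitrogen of the chelating ligand is held only loosely by copper once this step has ended.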